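Let us start with what is drawn on the board, `FC(F)(F)O[C:3]([S:6][CH2:4][CH:2]=[CH2:7])=[CH2:9]`. C3 carries three things: the trifluoromethoxy oxygen, the sulfur S6 and the terminal methylene C9. S6 in turn carries an allyl group, C4 then C2 then the terminal C7. Counting round from C9 through C3, S6, C4 and C2 to C7 we have six atoms, and the two ends are both methylene carbons. In the step C9-C7 forms and S6-C4 breaks. C3-S6 rises to a double bond and C4-C2 rises to a double bond. C9-C3 drops to a single bond and C2-C7 drops to a single bond. What we end with is `FC(F)(F)O[C:3](=[S:6])[CH2:9][CH2:7][CH:2]=[CH2:4]`, and the reacting atoms pass through a ring of six atoms in a chair shape.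

Before any energy, we ask what one would expect from the structures alone. The forecaster reasoned that the oxygen lone pair would lend support to the carbon-sulfur double bond as it develops, and that this should bring the barrier down somewhat. It reasoned that the long bond from a polarizable sulfur to C4 should be easy to break. The forecaster argued that the same oxygen should stabilise the product next to the thiocarbonyl carbon, which would push the step toward release of energy. The forecaster thought that the carbon-sulfur double bond would be weak beside the carbon-carbon double bond that is consumed, so that the release should stay limited.

Now we need a convention: barriers are counted from the reactant at its lowest located minimum; unless something else is named they are given in electronic energy, in the gas phase, at ωB97M-V/def2-TZVP//B3LYP-D3(BJ)/def2-SVP. For the climb to the chair saddle point we write down a barrier of 23.8 kcal/mol in electronic energy above the reactant at its lowest located minimum at ωB97M-V/def2-TZVP//B3LYP-D3(BJ)/def2-SVP in the gas phase. On the height of the saddle point, the blind forecast of 23.0 kcal/mol for the barrier in electronic energy above the reactant at its lowest located minimum at ωB97M-V/def2-TZVP//B3LYP-D3(BJ)/def2-SVP in the gas phase lies 0.8 kcal/mol under the calculated value and counts as a hit. The blind forecast of -10.0 kcal/mol for the reaction energy in electronic energy between the separate, relaxed molecules of the two sides at ωB97M-V/def2-TZVP//B3LYP-D3(BJ)/def2-SVP in the gas phase lies 0.1 kcal/mol under the calculated value and counts as a hit.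

Next, the starting point of the count. Taken from the end of the path itself, we get a barrier of 23.9 kcal/mol in electronic energy above the minimum at the reactant end of the path at ωB97M-V/def2-TZVP//B3LYP-D3(BJ)/def2-SVP in the gas phase.

Then the level of theory, and here keeping the structures of the saddle point and of the minima on both sides as B3LYP-D3(BJ)/def2-SVP gave them, the barrier in electronic energy above the reactant at its lowest located minimum in the gas phase is 17.5 kcal/mol at B3LYP-D3(BJ)/def2-SVP, 18.0 kcal/mol at B3LYP/6-31G(d), 16.2 kcal/mol at B3LYP-D3(BJ)/6-31G(d), 20.3 kcal/mol at M06-2X/6-31G(d) and 23.8 kcal/mol at ωB97M-V/def2-TZVP. We go through the shifts one by one. Set against B3LYP-D3(BJ)/def2-SVP, B3LYP/6-31G(d)//B3LYP-D3(BJ)/def2-SVP moves the barrier, counted from the reactant at its lowest located minimum, by 0.5 kcal/mol, which counts as about the same, both in electronic energy in the gas phase. With the dispersion term kept, set against B3LYP-D3(BJ)/def2-SVP, B3LYP-D3(BJ)/6-31G(d)//B3LYP-D3(BJ)/def2-SVP lowers the barrier, counted from the reactant at its lowest located minimum, by 1.3 kcal/mol, both in electronic energy in the gas phase. For the remaining functional, set against B3LYP-D3(BJ)/def2-SVP, M06-2X/6-31G(d)//B3LYP-D3(BJ)/def2-SVP raises the barrier, counted from the reactant at its lowest located minimum, by 2.7 kcal/mol, both in electronic energy in the gas phase.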